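The bonds to be made and broken are named by the atom labels of the reaction as drawn: `[CH2:8]=[CH:2][CH:7]=[O:6].C1CO[CH:3]=[CH:5]C1>>C1CO[C@H:3]2[O:6][CH:7]=[CH:2][CH2:8][C@H:5]2C1`. The step drawn here, read from left to right, is a hetero-Diels-Alder reaction of a heterodiene with an alkene. Two bonds form, C8-C5 and O6-C3, and no pair of atoms bonded on the left comes apart on the right. What is gone on the right are three double bonds: C8-C2, C7-O6 and C5-C3 each drops to a single bond, while C2-C7 rises to a double bond. The heterodiene is acrolein, `[CH2:8]=[CH:2][CH:7]=[O:6]`, an open chain of four heavy atoms with the terminal methylene carbon C8 at one end and the aldehyde oxygen O6 at the other; C7 carries the aldehyde hydrogen. The alkene is `[CH:5]1=[CH:3]OCCC1`, a six-membered cyclic enol ether whose double bond joins C3 and C5. The ring oxygen sits on C3, and a ring methylene group sits on C5. The product, `[CH:2]1=[CH:7][O:6][C@@H:3]2OCCC[C@@H:5]2[CH2:8]1`, is one bicyclic molecule: a new six-membered ring, made up of C3, O6, C7, C2, C8 and C5, shares the C3-C5 bond with the ring of the enol ether. In the product C3 bears two oxygens, O6 and the original ring oxygen, and C8 has become a ring methylene group. C3 and C5 each keep one hydrogen and are drawn as stereocentres of defined configuration. The two reaction energies told here are taken between the separate, relaxed molecules of the two sides, as the product side's energy less the reactant side's; a single level serves throughout, B3LYP-D3(BJ)/def2-SVP in the gas phase, for geometries and harmonic frequencies too; throughout this class two molecules become one. The correction of this step is +5.6 kcal/mol: its reaction energy is -33.6 kcal/mol in electronic energy and -28.0 kcal/mol with zero-point energy. Every vibration keeps some energy even at absolute zero, its zero-point energy; two molecules end as one, so free motion has turned into further vibrations, and the product side holds more zero-point energy. Over all 22,029 computed steps in which two molecules become one, whatever their class, none larger than 28 non-hydrogen atoms, the correction has a median of +4.5 kcal/mol, and four in five lie between +3.4 kcal/mol and +5.6 kcal/mol; a step of an unknown class can go by this: add 4.5 kcal/mol to its electronic reaction energy, give or take 1.1 kcal/mol. That count is mostly of cycloadditions, though, and a whole class of any kind can lie outside its margin. In this class by itself 174 steps are counted: a median correction of +5.3 kcal/mol, with four in five from +4.9 kcal/mol to +6.0 kcal/mol; this step's own correction lies inside that range. On a further step of the class the estimate of the reaction energy with zero-point energy is its electronic reaction energy plus 5.3 kcal/mol, give or take 0.7 kcal/mol, that range's farthest reach from its median; both margins are on the correction between the two kinds of energy, neither on the level's own error. On this step the coarser rule gives -29.1 kcal/mol against -28.0 kcal/mol computed: 1.1 kcal/mol apart, inside the coarser rule's margin of 1.1 kcal/mol. The class's rule yields -33.6 kcal/mol plus 5.3 kcal/mol, that is -28.3 kcal/mol, and leaves 0.3 kcal/mol to the computed -28.0 kcal/mol: inside the class's margin of 0.7 kcal/mol; on this step the class's rule is the closer of the two.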